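`CC(=O)C[C:4]1(O)[O:8][NH:9]1`

What has to change here? C4-O8 breaks, and the bond from C4 to the hydroxyl oxygen goes from single to double, as drawn on the two sides of `CC(=O)C[C:4]1(O)[O:8][NH:9]1>>[H]/[O+]=[C:4](/CC(C)=O)[NH:9][O-:8]`. The reactant `CC(=O)C[C:4]1(O)[NH:9][O:8]1` holds C4, O8 and N9 in a ring of three atoms. C4 also carries a hydroxyl group and the methylene group that leads to the ketone. In the product `[H]/[O+]=[C:4](/CC(C)=O)[NH:9][O-:8]` the ring is open. O8 stays on N9 and is drawn with a negative formal charge, and the oxygen of the former hydroxyl group is drawn doubly bonded to C4 with a positive formal charge.

A sceptic asks at once what a barrier for such a step is worth when it is quoted alone. It belongs to a level of theory, and the convention must be named before any number is given: barriers are counted from the minimum at the reactant end of the path; unless something else is named they are given in electronic energy, in the gas phase, at B3LYP-D3(BJ)/def2-SVP. The saddle point and the minima on both sides were optimised at B3LYP-D3(BJ)/def2-SVP, and each other level is a single point on those structures.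

How does the barrier differ when the level is changed? What does each of the three other levels do to it? These questions are taken in turn, starting with the closest relative of the geometry's own level. For that one, in electronic energy in the gas phase, the change from B3LYP-D3(BJ)/def2-SVP to B3LYP/def2-SVP//B3LYP-D3(BJ)/def2-SVP moves the barrier, counted from the minimum at the reactant end of the path, by 0.8 kcal/mol, which counts as about the same. Next comes a different level with its own basis set: in electronic energy in the gas phase, the change from B3LYP-D3(BJ)/def2-SVP to M06-2X/def2-TZVP//B3LYP-D3(BJ)/def2-SVP raises the barrier, counted from the minimum at the reactant end of the path, by 6.3 kcal/mol. For the third, in electronic energy in the gas phase, the change from B3LYP-D3(BJ)/def2-SVP to ωB97M-V/def2-TZVP//B3LYP-D3(BJ)/def2-SVP raises the barrier, counted from the minimum at the reactant end of the path, by 3.3 kcal/mol.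

With the shifts known, which barriers stand behind them? Set out level by level, the barrier in electronic energy above the minimum at the reactant end of the path in the gas phase, always with the saddle point and the minima on both sides as optimised at B3LYP-D3(BJ)/def2-SVP, comes to 32.8 kcal/mol at B3LYP-D3(BJ)/def2-SVP, 33.6 kcal/mol at B3LYP/def2-SVP, 39.1 kcal/mol at M06-2X/def2-TZVP and 36.1 kcal/mol at ωB97M-V/def2-TZVP.

What about the energy between the two ends of the path? At the geometry's own level the ring opening has a reaction energy of -11.1 kcal/mol in electronic energy between the minima at the two ends of the path at B3LYP-D3(BJ)/def2-SVP in the gas phase. The single point beside it yields a reaction energy of -11.0 kcal/mol in electronic energy between the minima at the two ends of the path at B3LYP/def2-SVP//B3LYP-D3(BJ)/def2-SVP in the gas phase. The next level in the order comes to a reaction energy of -4.5 kcal/mol in electronic energy between the minima at the two ends of the path at M06-2X/def2-TZVP//B3LYP-D3(BJ)/def2-SVP in the gas phase. The final single point returns a reaction energy of -5.5 kcal/mol in electronic energy between the minima at the two ends of the path at ωB97M-V/def2-TZVP//B3LYP-D3(BJ)/def2-SVP in the gas phase.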